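The groups on and next to the reacting atoms can be read straight from the reaction as drawn, `CC(=O)[C:5]#[N+:1][N-:7]C.N#C[C:9](C#N)=[CH2:8]>>CC(=O)[C:5]1=[N:1][N:7](C)[CH2:8][C:9]1(C#N)C#N`. As drawn, from left to right, this step is a 1,3-dipolar cycloaddition of a nitrile imine to an alkene. The nitrile imine, `CC(=O)[C:5]#[N+:1][N-:7]C`, offers a chain of three atoms, C5, N1 and N7. C5 carries an acetyl group, bonded to it through the carbonyl carbon, and it has no hydrogen. N1, in the middle of the chain, carries no group: it is bonded to C5 and N7 alone, and it bears the formal positive charge. N7 bears the formal negative charge and a methyl group. C5-N1 is drawn as a triple bond, and N1 and N7 are joined by a single bond. The alkene, `N#C[C:9](C#N)=[CH2:8]`, has two different ends. C8 is a methylene end, with two hydrogens and no other group. C9 carries two cyano groups, each bonded through its carbon atom, and no hydrogen.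

Two bonds form in this step, C5-C9 and N7-C8, and each joins an end of the nitrile imine to an end of the alkene. C5, the carbon with the acetyl group, meets C9, the carbon with both cyano groups. N7, the nitrogen with the methyl group, meets the methylene carbon C8. C9-C8 drops to a single bond. C5-N1, triple in the nitrile imine as drawn, stands as a double bond in the product, `CC(=O)[C:5]1=[N:1][N:7](C)[CH2:8][C:9]1(C#N)C#N`. Neither of these two bonds is lost: each remains a bond between the same atoms.

The two new bonds close a ring of five atoms, in the sequence C5, N1, N7, C8, C9, and the formal charges of N1 and N7 are gone from the drawing. In that ring C5 keeps its acetyl group, N1 still carries no group, and N7 keeps its methyl group and is now bonded to three atoms. C8 is a ring methylene between N7 and C9, and C9 has four carbon neighbours: C5, C8 and the two cyano carbons. The carbonyl of the acetyl group and the triple bonds of the cyano groups are drawn alike on both sides. The drawing fixes the two ends of the step and which atoms end up bonded to which.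

Counted from the complex of the two partners, the energies are electronic, at B3LYP-D3(BJ)/def2-SVP in the gas phase; how far a bond has come is measured by the share made of its change in Wiberg bond order from end to end of the path. The barrier comes to 4.2 kcal/mol, the reaction energy to -46.4 kcal/mol. The saddle point has C5-C9 at 2.61 Å (bond order 0.14) and N7-C8 at 2.05 Å (bond order 0.38). At the saddle point the two forming bonds have come 25% of their way on the mean; its class, 273 steps computed alike, has a median of 23%, with eight of ten from 19% to 26%: this step lies at the upper edge of that span, within a point of its end. Up to a reaction energy of -56.0 kcal/mol, their median, these steps make up the more downhill half, with saddle points at a median of 22%; the other half at 25%: in this class the bonds have come less far at the saddle points of the more downhill steps; this step is of the less downhill half. Taken class by class, 87 classes computed alike: the classes' saddle points lie at a median of 27% in the third with the most downhill median reaction energies (-107.9 kcal/mol to -31.5 kcal/mol), 39% in the middle third, 51% in the third at the uphill end (-9.5 kcal/mol to +39.7 kcal/mol); this step's class, at -56.0 kcal/mol, belongs to the first third; for related steps textbooks know this direction, the more downhill the earlier the saddle point, as the Hammond postulate. Within 4 points of the median of this step's class: there lie eight of ten or more of its steps, and so much a next step of the class has to allow for; less far the more downhill that next step is.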